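Look first at what sits on the reacting atoms. The azide `C[Si](C)(C)[N:5]=[N+:7]=[N-:3]` carries a trimethylsilyl group on N5, the nitrogen at one end of the azide, and the alkyne `C[C:4]#[C:6]c1ccco1` carries a furan ring on C6 and a methyl group on C4. The reaction as drawn is `C[Si](C)(C)[N:5]=[N+:7]=[N-:3].C[C:4]#[C:6]c1ccco1>>C[Si](C)(C)[n:5]1[n:7][n:3][c:4](C)[c:6]1-c1ccco1`. N5-C6 forms, N3-C4 forms, and the product `C[c:4]1[n:3][n:7][n:5]([Si](C)(C)C)[c:6]1-c1ccco1` has a new ring of three nitrogens and two carbons. The second azide, `N#CC[N:5]=[N+:7]=[N-:3]`, has a cyanomethyl group on N5 in place of the trimethylsilyl group, and the alkyne stays as it is. The cyano group stands one carbon away from N5. The change sits directly on an atom that gains a bond, and C6, the partner of that atom, holds the furan ring.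

From these structures the forecaster reasoned that the methyl group and the furan ring raise the occupied orbital of the triple bond. The forecaster reasoned that the barrier would then hang on how low the azide can bring its empty orbital. The cyano group was thought to pull density out of the azide and lower that orbital. The forecaster argued that silicon would donate into the azide and raise its orbitals. It also thought the three methyl groups on silicon would push against the furan ring as N5 bonds to C6. The forecaster expected the cyanomethyl member to have the lower barrier, and it also guessed the size of the gap between the two.

Unless the sentence names something else, read every energy as electronic energy at ωB97M-V/def2-TZVP on geometries from B3LYP-D3(BJ)/def2-SVP in the gas phase and every barrier as measured from the separated molecules. On the order of the two barriers, the blind forecast that the cyanomethyl member would have the lower barrier holds: the barrier in electronic energy above the separated molecules at ωB97M-V/def2-TZVP//B3LYP-D3(BJ)/def2-SVP in the gas phase for the trimethylsilyl member, 21.5 kcal/mol, is higher than that for the cyanomethyl member, 18.4 kcal/mol. The blind forecast of 3.0 kcal/mol for the gap by which the cyanomethyl member would lie below the other, both barriers taken in electronic energy above the separated molecules at ωB97M-V/def2-TZVP//B3LYP-D3(BJ)/def2-SVP in the gas phase, came out 0.1 kcal/mol too small, which counts as a hit. Between the two azides, the barrier in electronic energy above the separated molecules at ωB97M-V/def2-TZVP//B3LYP-D3(BJ)/def2-SVP in the gas phase of the trimethylsilyl member lies 3.1 kcal/mol above that of the cyanomethyl member. For a second reading of the same pair, the barrier in electronic energy above the separated molecules at B3LYP-D3(BJ)/def2-SVP in the gas phase for the trimethylsilyl member, 15.5 kcal/mol, is higher than that for the cyanomethyl member, 12.1 kcal/mol.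

For the transition states, charges are IAO charges and bond orders are Wiberg bond orders in the IAO basis, at B3LYP-D3(BJ)/def2-SVP. The group sits on N5. The bond to ask about next is N5-C6. N5-C6 at the transition state of the trimethylsilyl member, 2.21 Å, is shorter than that bond at the transition state of the cyanomethyl member, 2.27 Å. The other new bond is N3-C4, and the two members are about the same in the N3-C4 distance, the charge on C6 and the charge on C4, all at the transition state.

Within each member the two new bonds can be set side by side. N3-C4 at the transition state of the trimethylsilyl member, 2.10 Å, is shorter than N5-C6, 2.21 Å, and N5-C6 at the transition state of the cyanomethyl member, 2.27 Å, is longer than N3-C4, 2.13 Å. By progress along each bond, N3-C4 and N5-C6 are about equally far along at the transition state of the trimethylsilyl member, and N3-C4 and N5-C6 are about equally far along at the transition state of the cyanomethyl member. The transition state is early in both members. For where each path ends, the reaction energy in electronic energy between the separate, relaxed molecules of the two sides at ωB97M-V/def2-TZVP//B3LYP-D3(BJ)/def2-SVP in the gas phase for the trimethylsilyl member, -66.2 kcal/mol, is higher than that for the cyanomethyl member, -73.9 kcal/mol.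

Next come the charges on the two ends of the azide. At N5, the charge on N5 at the transition state of the trimethylsilyl member, -0.43 e, is more negative than that at the transition state of the cyanomethyl member, -0.21 e. At N3, the charge on N3 at the transition state of the cyanomethyl member, -0.15 e, is more positive than that at the transition state of the trimethylsilyl member, -0.20 e. Does the charge on N3 go along with the barrier here?

In this pair the lower barrier in electronic energy above the separated molecules at ωB97M-V/def2-TZVP//B3LYP-D3(BJ)/def2-SVP in the gas phase goes with the less negative charge on N3 at the transition state.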